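A: In `Fc1ccc([C@@H:9]([CH:1]=[CH2:3])[O:2][C:8](C(F)(F)F)=[NH:4])cc1>>Fc1ccc(/[CH:9]=[CH:1]\[CH2:3][NH:4][C:8](C(F)(F)F)=[O:2])cc1` the bond to make is N4-C3 and the bond to break is O2-C9.

B: Start with the reactant, `C=C[C@@H](OC(=N)C(F)(F)F)c1ccc(F)cc1`. What does each of those atoms carry?

A: C9 is a stereocentre with one hydrogen, the fluorophenyl ring, the oxygen O2 and the vinyl group. Within that vinyl group C1 is the inner carbon, joined to C9, and C3 is the methylene end. O2 is joined to C8, which bears the trifluoromethyl group and a double bond to N4, and N4 carries one hydrogen.

B: How are N4 and C3 linked in the drawing?

A: Through a chain of six atoms: N4, C8, O2, C9, C1, C3. Its two ends are the atoms of the new bond.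

B: What becomes of the two double bonds?

A: N4-C8 drops to a single bond and C8-O2 rises to a double bond, so the imidate end becomes a trifluoroacetamide with N4 still bearing its hydrogen. C1-C3 drops to a single bond and C9-C1 rises to a double bond.

B: And the product, `O=C(NC/C=C\c1ccc(F)cc1)C(F)(F)F`?

A: C3 is now a methylene group between N4 and C1. C9 is no longer a stereocentre but an alkene carbon, and the drawing sets the fluorophenyl ring and C3 on the same side of C9-C1. The fluorophenyl ring and the trifluoromethyl group keep all their bonds in this step.

B: What shape do the reacting atoms take at the saddle point?

A: They form a ring of six atoms there, a chair.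

B: How high is that saddle point?

A: Each number in a solvent rests on single points at the gas-phase geometries, in electronic energy at B3LYP-D3(BJ)/def2-SVP, and is set against the gas phase; the barrier is counted from the minimum at the reactant end of the path; up to 0.5 kcal/mol counts as about the same. The calculation gives the step a barrier of 28.3 kcal/mol in the gas phase.

B: C8 stays bonded to both O2 and N4 in reactant and product.

A: In acetonitrile the conductor-like model lowers the barrier by 3.2 kcal/mol and SMD lowers it by 3.7 kcal/mol. In toluene the conductor-like model lowers the barrier by 1.7 kcal/mol and SMD lowers it by 1.9 kcal/mol.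

B: Of the two solvents in the conductor-like model, acetonitrile gives the lower barrier, by 1.5 kcal/mol. The charges are IAO charges.

A: The labelled atoms are the nitrogen N4, the carbon C8 that bears the trifluoromethyl group, the oxygen O2, the carbon C9 that bears the fluorophenyl ring, and the vinyl carbons C1 and C3; at them N4-C3 forms, O2-C9 breaks, C8-O2 rises to a double bond, C9-C1 rises to a double bond, N4-C8 drops to a single bond and C1-C3 drops to a single bond.

B: Signs aside, the labelled atoms bear about as much charge at the transition state as at the reactant end of the path. Of every 100 steps computed alike whose labelled atoms bear about as much charge, signs aside, at the transition state, acetonitrile in the conductor-like model lowers the barrier in 51, leaves it about the same in 33 and raises it in 16: this step is one of the 51 with the lower barrier; in SMD acetonitrile lowers this step's barrier. This step's gas-phase barrier is better taken from ωB97M-V/def2-TZVP, which on the same geometries gives 35.6 kcal/mol.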